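The reacting atoms of `C[C:6](=[O:1])[CH-:4][N+:3]#[C:8]c1ccccc1Cl>>C[c:6]1[o:1][c:8](-c2ccccc2Cl)[n:3][cH:4]1` carry an acetyl group at one end and an ortho-chlorophenyl group at the other. As drawn, from left to right, this step is a ring closure of a C-acyl nitrile ylide to an oxazole. In the open-chain reactant, C4 carries one hydrogen and a formal negative charge and is bonded to C6, the carbonyl carbon of the acetyl group, and to N3, which carries a formal positive charge. N3 is triply bonded to C8, the carbon that bears the aryl group, with the chlorine ortho to the bond to C8. The carbonyl oxygen O1 and C8 are the two ends of the chain O1, C6, C4, N3, C8. C8-O1 forms and closes a five-membered ring of these atoms in the product. In a Kekulé drawing of the product, C6-O1 drops to a single bond, C4-C6 rises to a double bond and C8-N3 drops to a double bond. The product carries no formal charge. As its zero a barrier has the reactant at its lowest located minimum; the level is B3LYP-D3(BJ)/def2-SVP throughout, and the kind of energy is electronic; the geometries are those optimised in the gas phase, and a solvent model enters by single-point energies on them. In the gas phase this step's barrier is 1.2 kcal/mol; in a conductor-like polarizable continuum model of toluene it is 2.0 kcal/mol: a change of +0.8 kcal/mol. Across the 38 steps counted in this class, eight of ten shifts lie from +0.3 kcal/mol to +0.9 kcal/mol, around a median of +0.6 kcal/mol; this step belongs to those counted and lies within that span. With a further step of the class in view, to get the barrier in the conductor-like model of toluene, add 0.6 kcal/mol to the one in the gas phase; the margin that goes with the estimate is 0.3 kcal/mol, the farthest that the span runs from its median; the margin tells how well the one medium's barrier can stand in for the other's, nothing on the continuum model's accuracy. Carried out on this step, the rule gives 1.2 kcal/mol plus 0.6 kcal/mol, that is 1.8 kcal/mol; in the conductor-like model of toluene the calculation finds 2.0 kcal/mol, a distance of 0.2 kcal/mol, inside the margin; had nothing been added, 0.8 kcal/mol would lie between the two.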